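How far along its path does the saddle point of this step lie, and where does that place the step among others of its class? At the reactant end of the path, before any bond has started to change, stands the ring on the left of this reaction: `C[C:4]1=[CH:2][CH2:7][CH:11]=[C:10](Oc2ccccc2)[CH2:6]1>>C[c:4]1[cH:2][cH:7][cH:11][c:10](Oc2ccccc2)[cH:6]1.[H][H]`. The step drawn here, read from left to right, is a loss of dihydrogen from a cyclohexa-1,4-diene to an arene. The ring that reacts has six carbon atoms, which run C4, C2, C7, C11, C10, C6 and back to C4. Two of its bonds are drawn double, C2-C4 and C10-C11. C7 and C6 are the two methylene carbons of the ring, each with two hydrogens, and they are linked through C2 and C4 on one side and through C11 and C10 on the other. H7 is one of the pair on C7, H6 one of the pair on C6. C4 bears a methyl group, C10 bears a phenoxy group through its oxygen, and C2 and C11 each bear one hydrogen. C6 stands between the two substituted carbons, with the methyl group on one neighbour and the phenoxy group on the other. C7 has C2 and C11 as neighbours, and neither of these bears any group other than hydrogen. Neither C6 nor C7 bears a group other than hydrogen. One bond forms in this step, H7-H6, which joins a hydrogen from C7 to a hydrogen from C6 and gives dihydrogen, `[H][H]`. Two bonds break, H7-C7 and C6-H6. The other hydrogen on each of C7 and C6 stays in place and becomes a ring hydrogen of the product. The ring bonds change as well: C7-C2, C7-C11, C4-C6 and C6-C10, drawn single in the reactant, gain double-bond character, and C2-C4 and C10-C11 go the other way, from double bonds to ring bonds of the arene `C[c:4]1[cH:2][cH:7][cH:11][c:10](Oc2ccccc2)[cH:6]1`. The methyl group and the phenoxy group stay where they are drawn, on C4 and C10, with C6 between them in the arene; the phenyl ring of the phenoxy group has no bond that changes. A bond's progress is the share made of its change in Wiberg bond order from end to end of the path; the energies, electronic, in the gas phase, at B3LYP-D3(BJ)/def2-SVP, count from the minimum at the reactant end of the path. This step's barrier is 48.3 kcal/mol and its reaction energy -0.2 kcal/mol. The saddle point has H7-H6 at 1.03 Å (bond order 0.43), H7-C7 at 1.51 Å (bond order 0.46) and C6-H6 at 1.50 Å (bond order 0.46). On the mean the three forming and breaking bonds have come 48% of their way at the saddle point; the 45 steps of its class computed alike show a median of 47%, eight of ten between 46% and 48%: this step lies at the upper edge of that span, within a point of its end. Halved at the median of their reaction energies, -3.4 kcal/mol, these steps show a median of 46% at the saddle points of the more downhill half and of 48% in the other half: in this class the bonds have come less far at the saddle points of the more downhill steps; this step is of the less downhill half. Beside two other classes computed alike, from the most downhill on, each with its median reaction energy and the median of how far the bonds have come at its saddle points: a 1,3-dipolar cycloaddition of an azide to an alkyne, 145 steps: -66.6 kcal/mol, 22%; a retro-Diels-Alder loss of an alkene from a bicyclooctadiene to an arene, 43 steps: -10.3 kcal/mol, 50%; this step's class, 45 steps: -3.4 kcal/mol, 47%. Eight of ten or more of the steps of this step's class keep within one point of its median; allow for as much on a next step of the class; less far the more downhill that next step is.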